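`CC(=O)[O:8][C@:3]1(C)[N:1]=[N:9]1`

C3-N1 and C3-N9 are the bonds at issue in the step as drawn, `CC(=O)[O:8][C@:3]1(C)[N:1]=[N:9]1>>CC(=O)[O:8][C:3]C.[N:1]#[N:9]`. As drawn, from left to right, this step is a loss of dinitrogen from a diazirine to a carbene. Both of these bonds break, and no bond forms between atoms that stand apart on the reactant side. The reactant `CC(=O)[O:8][C@:3]1(C)[N:1]=[N:9]1` holds a three-membered ring of C3, N1 and N9, in which N1 and N9 are joined by a double bond. C3 is the ring carbon, and outside the ring it bears a methyl group and the oxygen O8 of an acetoxy group. The product side holds two molecules. N1 and N9 leave as dinitrogen, `N#N`, where a triple bond joins them. In the other product, `C[C:3][O:8]C(C)=O`, C3 has two bonds, one to the methyl carbon and one to O8, and it carries no formal charge. A reaction energy is the difference between the separate, relaxed molecules of the two sides; both levels are run on one set of geometries, from B3LYP-D3(BJ)/def2-SVP; electronic energies in the gas phase are used throughout. The reaction energy of this step is 14.3 kcal/mol at B3LYP-D3(BJ)/def2-SVP, 8.6 kcal/mol at ωB97M-V/def2-TZVP: a shift of -5.7 kcal/mol. Among the 107 steps counted for this class, the shift has its median at -6.2 kcal/mol; -6.8 kcal/mol to -5.3 kcal/mol holds eight of ten; this step is among those counted and lies inside that span. With a further step of this class in hand, take 6.2 kcal/mol off the value at B3LYP-D3(BJ)/def2-SVP, and the result estimates its reaction energy at ωB97M-V/def2-TZVP, with a margin of 0.9 kcal/mol, as far as that span reaches from the median; it is the shift's spread that the margin measures: how near either level comes to the true value is another matter. For this step the rule yields 14.3 kcal/mol less 6.2 kcal/mol, that is 8.1 kcal/mol, where ωB97M-V/def2-TZVP gives 8.6 kcal/mol, 0.5 kcal/mol away, inside the margin.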